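`CO[C:5](C)=[C:6]=O.C1CC1[CH:4]=[O:8]>>CO[C@@:5]1(C)[C:6](=O)[O:8][C@@H:4]1C1CC1`

`CC(C)[C:5](C)=[C:6]=O.C1CC1[CH:4]=[O:8]>>CC(C)[C@@:5]1(C)[C:6](=O)[O:8][C@@H:4]1C1CC1`

As drawn, from left to right, either reaction is a [2+2] cycloaddition of a ketene with a carbonyl compound to a beta-lactone.

What stays the same in both: the aldehyde `C1CC1[CH:4]=[O:8]`, with a cyclopropyl ring on its carbonyl carbon C4 and O8 as its oxygen. The ketene core stays too: C5 carries a methyl group and is double-bonded to C6, and C6 is double-bonded to its own oxygen. The bond changes are also shared. C5-C4 forms and C6-O8 forms, C5-C6 drops to a single bond, and C4-O8 drops to a single bond.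

The one change is the remaining substituent on C5. The methoxy member has a methoxy group there, attached through its oxygen, in the ketene `CO[C:5](C)=[C:6]=O`. The isopropyl member has an isopropyl group there, attached through its central carbon, in the ketene `CC(C)[C:5](C)=[C:6]=O`. This group sits directly on C5, an atom that gains a bond, and next to C6.

The methoxy member gives `CO[C@@:5]1(C)[C:6](=O)[O:8][C@@H:4]1C1CC1`, and the isopropyl member gives `CC(C)[C@@:5]1(C)[C:6](=O)[O:8][C@@H:4]1C1CC1`. Each product has a four-membered ring of three carbons and one oxygen. Going round it: C4, C5, C6, O8. C6 is the carbonyl carbon, C5 bears the methyl and the varied group, and C4 bears the cyclopropyl ring and one hydrogen.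

Either member's barrier starts from the separated molecules; no lower barrier is named where the two lie within 1.0 kcal/mol; no structure is optimised anew for either level: the geometries are those of B3LYP-D3(BJ)/def2-SVP; the numbers compared are electronic energies in the gas phase.

At B3LYP/def2-SVP the calculation gives 23.1 kcal/mol for the methoxy member and 31.5 kcal/mol for the isopropyl member: the two lie 8.4 kcal/mol apart, and the methoxy member has the lower barrier.

The methoxy member comes to a barrier of 17.4 kcal/mol at B3LYP-D3(BJ)/def2-SVP, the isopropyl member to one of 24.2 kcal/mol: the two lie 6.8 kcal/mol apart, and the methoxy member has the lower barrier.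

Going from B3LYP/def2-SVP to B3LYP-D3(BJ)/def2-SVP, the barrier of the methoxy member moves by -5.7 kcal/mol, that of the isopropyl member by -7.3 kcal/mol; the isopropyl member's barrier less the methoxy member's makes a gap of +8.4 kcal/mol before the change and of +6.8 kcal/mol after, a move of 1.6 kcal/mol.

Among 461 counted pairs that 357 reactions of the class form, a barrier's move has a median size of 5.6 kcal/mol, a gap's move one of 0.7 kcal/mol, and eight of ten gaps move by no more than 1.4 kcal/mol; counted over the 356 pairs whose gap is called at B3LYP/def2-SVP: the same order at B3LYP-D3(BJ)/def2-SVP in 318, the other order in 1, too close to call in 37; this pair is among those counted.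

Where a further pair of the class comes in, what the gap is at B3LYP/def2-SVP serves as the estimate at B3LYP-D3(BJ)/def2-SVP, and 1.4 kcal/mol is what eight of ten keep within; against a gap's 0.7 kcal/mol, a barrier's own median move is 5.6 kcal/mol: twice as much or more; how true either level is lies outside these numbers.

The gap of this pair moves by 1.6 kcal/mol, which lies beyond the 1.4 kcal/mol of eight in ten; the order of the two holds, with the methoxy member the lower at B3LYP/def2-SVP as at B3LYP-D3(BJ)/def2-SVP.

How often such an estimate holds was counted on some computed cases of the class; for further cases it may hold less often.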